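What can be read off the drawing, with no calculation at all? One molecule is `c1ccc([N+:2](=[CH2:5])[O-:7])cc1`. Its nitrogen N2 carries a phenyl group and the formal positive charge. Its two outer atoms are O7, with the formal negative charge, and C5, a methylene end with no substituent. The other molecule is `c1coc(C[C:8]#[CH:3])n1`. Its triple bond joins C3, which bears a hydrogen, to C8, which bears a methylene link to an oxazole ring. That link separates the oxazole ring from the reacting carbon.

Which bonds have to be made? O7 and C5 must each bond to one of the two alkyne carbons, and that gives a fork. The substituted carbon at carbon path is `c1ccc([N+:2](=[CH2:5])[O-:7])cc1.c1coc(C[C:8]#[CH:3])n1>>c1ccc([N:2]2[CH2:5][C:8](Cc3ncco3)=[CH:3][O:7]2)cc1`. There C5-C8 forms and O7-C3 forms. The substituted carbon at oxygen path is `c1ccc([N+:2](=[CH2:5])[O-:7])cc1.c1coc(C[C:8]#[CH:3])n1>>c1ccc([N:2]2[CH2:5][CH:3]=[C:8](Cc3ncco3)[O:7]2)cc1`. There C5-C3 forms and O7-C8 forms. Either way two bonds form, a ring of five atoms closes, C3-C8 drops to a double bond, and C5-N2 drops to a single bond. The two products differ in where the oxazolylmethyl group stands: on the ring carbon bonded to C5, or on the ring carbon bonded to O7.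

Which of the two should have the lower barrier, judging from the structures alone? The forecaster judged that the group on C8 would act neither as a strong donor nor as a strong acceptor. The forecaster reasoned that the filled orbital of the phenyl-bearing molecule and the empty orbital of the alkyne should dominate. The forecaster reasoned that C5 would have the large coefficient in the filled orbital (a mistake, since in a nitrone such as this it is on the oxygen) and that C3 would have the large one in the empty orbital. On that premise, matching large with large would put C5 onto C3 and send C8 to O7. The forecaster thought that the group on C8 would be better placed beside the small O7 than beside C5 with its neighbouring N2 and phenyl group. The forecaster expected that the substituted carbon at oxygen path would have the lower barrier.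

Unless something else is named, barriers are counted from the separated molecules and given in electronic energy, in the gas phase, at ωB97M-V/def2-TZVP//B3LYP-D3(BJ)/def2-SVP. Concerning the two barriers, the blind forecast that the substituted carbon at oxygen path would have the lower barrier does not hold: the barrier in electronic energy above the separated molecules at ωB97M-V/def2-TZVP//B3LYP-D3(BJ)/def2-SVP in the gas phase on the substituted carbon at oxygen path, 8.1 kcal/mol, and that on the substituted carbon at carbon path, 8.2 kcal/mol, are about the same.

How wide is the gap between them? The barrier in electronic energy above the separated molecules at ωB97M-V/def2-TZVP//B3LYP-D3(BJ)/def2-SVP in the gas phase of the substituted carbon at carbon path and that of the substituted carbon at oxygen path lie 0.1 kcal/mol apart, which counts as about the same. What can be said of the two paths from a gap of that size? The substituted carbon at oxygen path and the substituted carbon at carbon path lie too close to name a winner.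

What has to be known beyond the energies is what the atoms are doing at each saddle point. Charges are IAO charges and bond orders are Wiberg bond orders in the IAO basis, at B3LYP-D3(BJ)/def2-SVP.

How far have the new bonds come on the substituted carbon at oxygen path? C5-C3 has made 33% of its change in bond order at the transition state of the substituted carbon at oxygen path, and O7-C8 has made 24% of its change in bond order. And on the substituted carbon at carbon path? C5-C8 has made 33% of its change in bond order at the transition state of the substituted carbon at carbon path, and O7-C3 has made 27% of its change in bond order. Where does that place the saddle point along each path? The transition state is early in both paths.

Do the charges tell the two transition states apart? At the methylene end, the charge on C5 at the transition state of the substituted carbon at oxygen path, -0.18 e, and that at the transition state of the substituted carbon at carbon path, -0.19 e, are about the same. At the oxygen end, the charge on O7 at the transition state of the substituted carbon at carbon path, -0.44 e, is more positive than that at the transition state of the substituted carbon at oxygen path, -0.47 e. That leaves the two alkyne carbons. The substituted carbon at oxygen path shows a charge of -0.25 e on C3 at the transition state of the substituted carbon at oxygen path and a charge of 0.03 e on C8. The substituted carbon at carbon path shows a charge of -0.16 e on C3 at the transition state of the substituted carbon at carbon path and a charge of -0.08 e on C8.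

What do the two products come to, measured from the starting molecules? The reaction energy in electronic energy between the separate, relaxed molecules of the two sides at ωB97M-V/def2-TZVP//B3LYP-D3(BJ)/def2-SVP in the gas phase on the substituted carbon at oxygen path, -56.6 kcal/mol, is lower than that on the substituted carbon at carbon path, -54.2 kcal/mol.

How do the barriers look with the method that supplied the geometries? The barrier in electronic energy above the separated molecules at B3LYP-D3(BJ)/def2-SVP in the gas phase on the substituted carbon at oxygen path, 2.3 kcal/mol, and that on the substituted carbon at carbon path, 2.4 kcal/mol, are about the same.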